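Notes to self: sulfur dioxide leaving a five-membered ring. Start with the drawing, `CC[C:6]1=[CH:5][CH2:3][S:9](=O)(=O)[C@H:4]1C`. The ring holds C3, S9, C4, C6 and C5. S9 carries two oxygens and sits between C3 and C4. C3 is a methylene carbon with only hydrogens on it. C4 bears one hydrogen and a methyl group, and it is the one stereocentre of the molecule. C6 is the ring neighbour of C4 and bears the ethyl group. The ring double bond joins C6 to C5, and C5 bears one hydrogen. The second starting structure, `CC[C:6]1=[CH:5][CH2:3][S:9](=O)(=O)[C@@H:4]1C`, has the opposite configuration at C4 and is otherwise the same drawing. The two are mirror images, and either enantiomer can take either of the paths below.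

Both paths change the same bonds. C3-S9 breaks and C4-S9 breaks, and that sets sulfur dioxide free. C3-C5 rises to a double bond, C6-C4 rises to a double bond, and C5-C6 drops to a single bond. The fork lies in the name of the product. The Z-alkene path is `CC[C:6]1=[CH:5][CH2:3][S:9](=O)(=O)[C@H:4]1C>>CC/[C:6]([CH:5]=[CH2:3])=[CH:4]/C.O=[S:9]=O`, and the E-alkene path is `CC[C:6]1=[CH:5][CH2:3][S:9](=O)(=O)[C@@H:4]1C>>CC/[C:6]([CH:5]=[CH2:3])=[CH:4]\C.O=[S:9]=O`. The two dienes differ only in the geometry of the double bond between C6 and C4.

What should tell the two paths apart? The forecaster reasoned that the whole difference would lie in the transition state. It pictured C3 and C4 turning as S9 leaves. The forecaster reasoned that C3 would not discriminate between the paths. At C4 the methyl group would have two choices. It could swing outward to give the E-alkene, or it could swing inward to give the Z-alkene. The forecaster pictured the inward methyl group pressed against the hydrogens on C5 and C3, mistakenly in the case of C5, whose hydrogen points outward, away from that methyl group. It reasoned that the partly intact C4-S9 bond would keep the ring too stiff to relieve that contact. The forecaster expected that the E-alkene path would have the lower barrier, and it reasoned that the inward-turning methyl group would set the size of the gap.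

Barriers are counted from the reactant at its lowest located minimum; unless something else is named they are given in electronic energy, in the gas phase, at ωB97M-V/def2-TZVP//B3LYP-D3(BJ)/def2-SVP. As to the ordering of the two paths, the blind forecast that the E-alkene path would have the lower barrier holds: the barrier in electronic energy above the reactant at its lowest located minimum at ωB97M-V/def2-TZVP//B3LYP-D3(BJ)/def2-SVP in the gas phase on the Z-alkene path, 39.0 kcal/mol, is higher than that on the E-alkene path, 33.8 kcal/mol. The blind forecast of 3.0 kcal/mol for the gap by which the E-alkene path would lie below the other, both barriers taken in electronic energy above the reactant at its lowest located minimum at ωB97M-V/def2-TZVP//B3LYP-D3(BJ)/def2-SVP in the gas phase, came out 2.2 kcal/mol too small. Set side by side, the barrier in electronic energy above the reactant at its lowest located minimum at ωB97M-V/def2-TZVP//B3LYP-D3(BJ)/def2-SVP in the gas phase of the E-alkene path lies 5.2 kcal/mol below that of the Z-alkene path. The E-alkene path is favoured over the Z-alkene path, of the paths computed.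

Now the saddle points themselves. Bond orders are Wiberg bond orders in the IAO basis and charges are IAO charges, at B3LYP-D3(BJ)/def2-SVP. The transition state is central in both paths. The two carbon-sulfur bonds are the ones to look at, and each path has its own pair of lengths. C3-S9 at the Z-alkene transition state, 2.46 Å, is longer than C4-S9, 2.24 Å. C4-S9 at the E-alkene transition state, 2.18 Å, is shorter than C3-S9, 2.41 Å. Across the two paths, C3-S9 at the E-alkene transition state, 2.41 Å, is shorter than that bond at the Z-alkene transition state, 2.46 Å. C4-S9 at the Z-alkene transition state, 2.24 Å, is longer than that bond at the E-alkene transition state, 2.18 Å.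

Charges next, at the same two saddle points. The two paths are about the same in the charge on C3 and the charge on C4, all at the transition state. On the departing sulfur, the charge on S9 at the Z-alkene transition state, 1.48 e, is more negative than that at the E-alkene transition state, 1.51 e.

Then the end points, each a diene plus sulfur dioxide. The reaction energy in electronic energy between the separate, relaxed molecules of the two sides at ωB97M-V/def2-TZVP//B3LYP-D3(BJ)/def2-SVP in the gas phase on the Z-alkene path, 20.7 kcal/mol, and that on the E-alkene path, 19.8 kcal/mol, are about the same. These notes also need a second pair of barriers, and there the barrier in electronic energy above the reactant at its lowest located minimum at B3LYP-D3(BJ)/def2-SVP in the gas phase on the E-alkene path, 19.6 kcal/mol, is lower than that on the Z-alkene path, 23.1 kcal/mol.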